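Notes to self, reading off the drawing: `C[C:8](C)([S@@+:4](c1ccccc1F)[CH2-:6])[CH3:5]>>Fc1ccccc1[S:4][CH3:6].C[C:8](C)=[CH2:5]`. S4 is the sulfonium centre and has three partners: the ylide carbon C6, an aryl ring with fluorine on the carbon next to the one bearing sulfur, and C8. C8 carries two methyl groups besides C5, and C5 is a third methyl carbon, with H5 as one of its three hydrogens. As drawn, from left to right, this step is an alpha',beta elimination of a free sulfonium ylide over five centres, the ylide carbon taking the beta hydrogen, giving an alkene and a sulfide. On the left stands one molecule, `[CH2-:6][S@+:4](c1ccccc1F)[C:8](C)(C)[CH3:5]`, with a formal plus charge on S4 and a formal minus charge on C6, neutral overall. On the right stand two neutral molecules, the sulfide `[CH3:6][S:4]c1ccccc1F` and the alkene `[CH2:5]=[C:8](C)C`. Along the chain C6, S4, C8, C5, H5, the two end atoms are the ones that become bonded. H5-C6 forms, and C6 becomes a methyl group on sulfur. H5-C5 breaks, with H5 passing from C5 to C6. C8-S4 breaks, and the four-carbon unit leaves sulfur. C5-C8 rises to a double bond, with C5 as the methylene end of the alkene and C8 carrying the two methyl groups. S4 ends up with two partners, C6 and the aryl carbon, and its drawn configuration mark is gone. Both levels are run on one set of geometries, from B3LYP-D3(BJ)/def2-SVP; a reaction energy is the difference between the separate, relaxed molecules of the two sides; the comparison is of electronic energies in the gas phase. At B3LYP-D3(BJ)/def2-SVP this step's reaction energy is -31.9 kcal/mol; at ωB97M-V/def2-TZVP it is -29.5 kcal/mol: the reaction energy shifts by +2.4 kcal/mol. Over 62 counted steps of this class, the median shift is +2.9 kcal/mol and eight of ten fall between +0.6 kcal/mol and +4.4 kcal/mol; this step is among those counted and lies inside that span. For a further step in this class, its reaction energy at B3LYP-D3(BJ)/def2-SVP plus 2.9 kcal/mol stands for the one at ωB97M-V/def2-TZVP; 2.3 kcal/mol is the margin (how far that span reaches from its median); the margin tells how well the one level can stand in for the other in this class, not how accurate either is; in this class the margin exceeds half of the median shift (2.3 kcal/mol against 2.9 kcal/mol): eight of ten counted steps shift the same way, by anything from +0.6 kcal/mol to +4.4 kcal/mol, so the rule gives the direction rather than the size. This step by the rule: -31.9 kcal/mol plus 2.9 kcal/mol comes to -29.0 kcal/mol; the calculation at ωB97M-V/def2-TZVP has -29.5 kcal/mol; the difference, 0.5 kcal/mol, is inside the margin; the rule aside, 2.4 kcal/mol separates the value at B3LYP-D3(BJ)/def2-SVP from the value at ωB97M-V/def2-TZVP.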